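Start with what hangs on the reacting atoms in `C[C:3](/[N:2]=[CH:7]\C)=[C:8](N)N`. C8 carries two amino groups and is drawn with a double bond to C3. C3 bears a methyl group and is joined by a single bond to N2. N2 is doubly bonded to C7, and C7 holds a methyl group and one hydrogen. The product `C[C:3]1=[N:2][CH:7](C)[C:8]1(N)N` is a ring of four atoms: C8, C3, N2 and C7. To get there, C8-C7 forms. C8-C3 drops to a single bond, C3-N2 rises to a double bond, and C7-N2 drops to a single bond. The two amino groups stay on C8, which ends up with four single bonds.

What would one expect from these drawings alone? The forecaster reasoned that the two amino groups make C8 a nucleophilic carbon (a mistake, since it is C3 that they make nucleophilic) and that the nitrogen makes C7 an electrophilic one. On that premise, a push from one end to the other should ease the closure, it thought. Against that, the forecaster argued that the small ring is costly to build and that the open chain gives up its conjugation. The forecaster weighed the two and expected a barrier set by that balance. Because the closure should cost energy overall, the forecaster expected a transition state that looks like the product. The forecaster pictured the twisting of the chain ends and the making of the new bond as one motion, and it expected a path with no intermediate and no shoulder.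

Now walk along the path and keep an eye on the gap between the two chain ends. Two conventions are needed for that: the level is B3LYP-D3(BJ)/def2-SVP in the gas phase and the energies are given in electronic energy, unless something else is named; a barrier is counted from the minimum at the reactant end of the path. Also, bond orders are Wiberg bond orders in the IAO basis.

Take a point in the opening part of the stretch and look at the distance between C8 and C7: 25% into the stretch of the path in which the bonds change, the electronic energy at B3LYP-D3(BJ)/def2-SVP in the gas phase stands at 37.8 kcal/mol above the minimum at the reactant end of the path; C8-C7 is 2.43 Å long (bond order 0.22).

Next, look for the top. According to the calculation, the transition state lies at 44% of the stretch of the path in which the bonds change. The climb comes out as a 42.3 kcal/mol barrier in electronic energy above the minimum at the reactant end of the path at B3LYP-D3(BJ)/def2-SVP in the gas phase. A second functional on the same geometries gives a 42.8 kcal/mol barrier in electronic energy above the minimum at the reactant end of the path at ωB97M-V/def2-TZVP//B3LYP-D3(BJ)/def2-SVP in the gas phase. On the height: the blind forecast of 33.0 kcal/mol for the barrier in electronic energy above the minimum at the reactant end of the path at B3LYP-D3(BJ)/def2-SVP in the gas phase came out 9.3 kcal/mol too low.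

Just past the top, the thing to check is how much of a bond now joins the two ends: 51% into the stretch of the path in which the bonds change, the electronic energy at B3LYP-D3(BJ)/def2-SVP in the gas phase stands at 41.7 kcal/mol above the minimum at the reactant end of the path; C8-C7 is 2.17 Å long (bond order 0.50).

On the place of the top: the blind forecast that the transition state would be late does not hold: judged by how far the bond changes have come, the transition state is central. On the shape of the path: the forecast that the path would run in one stage holds: the path has a single stage.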